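The drawing comes first: `c1ccnn1-c1n[c:8]([Cl:11])[c:10]([n:12]([CH2:6][CH2:3]CC)c1=O)-[c:1]1[c:4](cc(c[c:9]1[F:7])F)[F:2]`

I start at the methyl end of the butyl chain and walk through C3 to C6, which sits on N12 of a six-membered ring holding two nitrogens, a carbonyl and a pyrazole ring. One step from N12 brings me to C10, and the bond C10-C1 leads out to the trifluorophenyl ring. That bond is the moving part. What happens here is the passage of two joined aromatic rings through a common plane. Of the four atoms beside the axis, C9 bears a fluorine, C4 bears a fluorine, N12 bears a methylene carbon and C8 bears a chlorine. Both energies and geometries rest on OrbMol v2 (a neural network potential). Going through the plane brings N12 past C4 and C8 past C9. One ring is symmetric about the axis in the drawing, so a turn in the opposite sense brings equivalent atoms together; it was not computed.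

The forecaster saw a group on every position beside the bond and judged that the flat form would press one fluorine into C6 and its hydrogens on one edge and the other fluorine into the chlorine on the other edge, both at the same moment. The symmetry of the aryl ring made the two flat forms look equivalent to the forecaster. It also counted the repulsion between the fluorine and chlorine lone pairs. The small size of fluorine, it reasoned, kept the cost well below that of a biaryl with large groups all round. It expected further relief from splayed exocyclic bonds, buckled rings and a butyl chain turning C3 away from the heterocycle plane, with conjugation near the flat form only a small offset. Adding an equal share from each edge gave its estimate of the barrier. For the start it pictured the rings pushed toward perpendicular, held a little short of that by the uneven chlorine and butyl edges and the conformation of the chain.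

On to what the calculation found, geometry first. The potential mimics ωB97M-V in def2-TZVPD. The angle between the two ring planes moves from about 75° through 5° at the saddle to about 75°. The guess for the twist at the start, 82°, lay about 7° too wide. The torsion angle N12-C10-C1-C9 measures -177° in the transition structure. Now the contacts. Where N12 passes C4, H6···F2 closes to 2.09 Å at the saddle point. Where C8 passes C9, the nearest approach is Cl11···F7 at 2.62 Å. Then the bonds and angles around the axis. Before the turn the angle C10-C1-C9 is 122°, at the transition state 125°, after the turn 122°. C10-C1 runs from 1.48 Å before the turn to 1.49 Å at the saddle and to 1.48 Å after the turn. C6-N12 turns as well on the way, and the torsion C3-C6-N12-C10 measures -16° at the transition state.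

Energy comes last in my notes. The zero is the starting minimum, with gas-phase electronic energy. The path crosses a barrier of 36.3 kcal/mol. The path started from a single initial conformer. The end lies at 0.0 kcal/mol against the start, which counts as level. The guess of 20.5 kcal/mol for the barrier lay 15.8 kcal/mol too low.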